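Which groups sit on the reacting atoms, and which atoms stand next to them? The whole step as drawn is `C[N:7]1[C:3](=[O:5])[C:2](=[O:9])[CH:4]=[C:1]1c1cccc(Cl)c1>>C/[N:7]=[C:1](\c1cccc(Cl)c1)[CH:4]=[C:2]=[O:9].[C-:3]#[O+:5]`. As drawn, from left to right, this step is a loss of carbon monoxide from a pyrrole-2,3-dione to an imidoylketene.

The reactant `C[N:7]1[C:3](=[O:5])[C:2](=[O:9])[CH:4]=[C:1]1c1cccc(Cl)c1` has a ring of five atoms, running N7, C3, C2, C4, C1 and back to N7. N7 carries a methyl group. C1 carries a meta-chlorophenyl group and is joined to C4 by a double bond. C4 carries one hydrogen. C3 and C2 are neighbouring carbonyl carbons, C3 with O5 and C2 with O9, and C3 stands between N7 and C2.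

Which atoms leave the ring? C3 and O5 are the two atoms of the carbon monoxide. C3 has two ring bonds, and both must go: N7-C3 breaks and C2-C3 breaks. The ring opens with these two breaks, and no bond forms between atoms that were apart in the reactant.

What becomes of the bonds that stay? N7-C1 rises to a double bond. C4-C1 drops to a single bond. C2-C4 rises to a double bond. C3-O5 rises to a triple bond.

What is new in the products? The open chain `C/[N:7]=[C:1](/[CH:4]=[C:2]=[O:9])c1cccc(Cl)c1` ends in an imine at N7 and in a ketene at C2, which now bears O9 and C4 by two double bonds. The other product is `[C-:3]#[O+:5]`, drawn with a formal negative charge on C3 and a formal positive charge on O5.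

The geometries come from B3LYP-D3(BJ)/def2-SVP; the barriers, electronic energies in the gas phase, count from the reactant at its lowest located minimum. From M06-2X/def2-TZVP to ωB97M-V/def2-TZVP this step's barrier goes from 43.0 kcal/mol to 43.1 kcal/mol: by +0.1 kcal/mol. The 176 steps of its class computed alike show +0.1 kcal/mol in the median for that change, eight of ten between -0.3 kcal/mol and +0.5 kcal/mol: this step lies inside that span. Between M06-2X/def2-TZVP and ωB97M-V/def2-TZVP the class's median move is small, +0.1 kcal/mol: on a next step of this class computed alike it is the allowance that counts: 0.4 kcal/mol around the barrier at M06-2X/def2-TZVP with the median added, as in eight of ten or more of these steps. For this step the sum is 43.1 kcal/mol and the barrier at ωB97M-V/def2-TZVP 43.1 kcal/mol: 0.0 kcal/mol apart, within the allowance; taken as it is, the barrier at M06-2X/def2-TZVP misses that at ωB97M-V/def2-TZVP by 0.1 kcal/mol; this step is one of the 176 steps counted.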